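`N#C[C:9]1=[C:7](C#N)[C@:1]2(c3ccccc3)[CH:10]=[CH:2][C@H:8]1[CH2:4][CH2:6]2`

The bonds to be broken are C1-C6 and C8-C4, and the bond to be made is the double bond between C4 and C6, in the reaction as drawn: `N#C[C:9]1=[C:7](C#N)[C@:1]2(c3ccccc3)[CH:10]=[CH:2][C@H:8]1[CH2:4][CH2:6]2>>N#C[c:9]1[c:7](C#N)[c:1](-c2ccccc2)[cH:10][cH:2][cH:8]1.[CH2:4]=[CH2:6]`. The step drawn here, read from left to right, is a retro-Diels-Alder loss of an alkene from a bicyclooctadiene to an arene. The reactant has two bridgehead carbons, C1 and C8, linked by three bridges of two carbons each. C7 and C9 make up one bridge, joined by a double bond, and each of them bears a cyano group; C7 is attached to C1 and C9 to C8. C10 and C2 make up another bridge, also joined by a double bond, and each of them bears one hydrogen; C10 is attached to C1 and C2 to C8. C4 and C6 make up the saturated bridge, two methylene groups joined by a single bond; C6 is attached to C1 and C4 to C8. Bridgehead C1 bears a phenyl group, and bridgehead C8 bears one hydrogen. Any two of the bridges make a six-membered ring with C1 and C8, so the reactant holds three such rings. In the step, C1-C6 and C8-C4 break and the saturated bridge leaves as ethene, `[CH2:4]=[CH2:6]`, in which C4-C6 rises to a double bond. No pair of atoms that stands apart in the reactant becomes bonded in the products. The six carbons left behind, C1, C7, C9, C8, C2 and C10, make up the new benzene ring of `N#C[c:9]1[cH:8][cH:2][cH:10][c:1](-c2ccccc2)[c:7]1C#N`, with C1-C7, C7-C9, C9-C8, C8-C2, C2-C10 and C1-C10 as its ring bonds; in it C1 bears the phenyl group, C7 and C9 the cyano groups, and C10, C2 and C8 one hydrogen each. Geometries from B3LYP-D3(BJ)/def2-SVP; on them electronic energies in the gas phase, barriers from the reactant at its lowest located minimum. Between M06-2X/def2-TZVP and ωB97M-V/def2-TZVP this step's barrier moves by +3.3 kcal/mol: from 31.7 kcal/mol to 35.0 kcal/mol. For that change the class's median is +3.2 kcal/mol over 112 steps computed alike; eight of ten lie between +2.9 kcal/mol and +3.5 kcal/mol; this step lies inside that span. A next step of this class computed alike: its barrier at M06-2X/def2-TZVP plus the class's median, give or take 0.3 kcal/mol, is what to expect at ωB97M-V/def2-TZVP: it held in eight of ten or more of these steps. For this step too the sum came within the allowance: 34.9 kcal/mol, 0.1 kcal/mol from its barrier at ωB97M-V/def2-TZVP; with nothing added the two barriers lie 3.3 kcal/mol apart; this step is one of the 112 steps counted.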